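Start with the groups on the reacting atoms. In `[CH:4]#[N+:7][CH2-:2]` three atoms form a chain: C4 carries one hydrogen and is triply bonded to N7, N7 holds a formal positive charge, and C2, the methylene end, holds a formal negative charge. In `COC(OC)/[CH:6]=[CH:3]\C` a double bond joins C6 and C3, and each of these two carbons carries one hydrogen. C6 also bears the dimethoxymethyl group, a carbon with two methoxy groups on it. C3 also bears a methyl group.

The step as drawn is `[CH:4]#[N+:7][CH2-:2].COC(OC)/[CH:6]=[CH:3]\C>>COC(OC)[C@@H:6]1[CH:4]=[N:7][CH2:2][C@@H:3]1C`. The step drawn here, read from left to right, is a 1,3-dipolar cycloaddition of a nitrile ylide to an alkene.

Two bonds form, C4-C6 and C2-C3, and C6-C3 drops to a single bond. The end of the chain with the hydrogen on its triple bond goes to the alkene carbon that bears the dimethoxymethyl group, and the methylene end goes to the carbon that bears the methyl group. A five-membered ring closes, made of C6, C4, N7, C2 and C3. In that ring N7 is doubly bonded to C4, and the drawn product holds no formal charges.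

These two new bonds can now be followed in numbers. By bond order is meant the Wiberg bond order in the IAO basis, by charge the IAO charge. The setting, unless another is named: electronic energy, B3LYP-D3(BJ)/def2-SVP, the gas phase, with a barrier measured from the complex of the two partners.

How high is the climb from the two partners to the transition state? The climb comes out as an 11.0 kcal/mol barrier in electronic energy above the complex of the two partners at B3LYP-D3(BJ)/def2-SVP in the gas phase. Beside it stands a 10.9 kcal/mol barrier in electronic energy above the complex of the two partners at ωB97M-V/def2-TZVP//B3LYP-D3(BJ)/def2-SVP in the gas phase.

Where on the path does the transition state lie? 35% of the stretch of the path in which the bonds change lies before the transition state. Early or late is judged here by the bond orders: on average the two forming bonds have come 23% of their way at the transition state (early under 40%, late over 60%), which makes it early; the place on the way, in per cent of the stretch, is a second measure.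

Do C4-C6 and C2-C3 change one after the other, or do they change as a pair? Along the path C2-C3 and C4-C6 change together. At the transition state, C2-C3 and C4-C6 are about equally far along. In the calculation, C4-C6 is half changed at 54% of the stretch of the path in which the bonds change, and C2-C3 is half changed at 52% of that stretch.

Now look at the pairs of atoms, C4 with C6 and C2 with C3. At 50% of the stretch of the path in which the bonds change, the electronic energy at B3LYP-D3(BJ)/def2-SVP in the gas phase is 7.2 kcal/mol above the complex of the two partners, with C4-C6 at 2.24 Å (bond order 0.43), C2-C3 at 2.32 Å (0.45).

The same two pairs, C4 with C6 and C2 with C3, are the ones to look at again. At 96% of that stretch the energy is -48.4 kcal/mol, with C4-C6 at 1.69 Å (bond order 0.92), C2-C3 at 1.75 Å (0.92).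

The path goes on beyond the point at 96% of that stretch: the energy there is still 17.4 kcal/mol above the minimum at the product end of the path. For the whole step the calculation gives a reaction energy that comes to -65.8 kcal/mol in electronic energy between the minima at the two ends of the path at B3LYP-D3(BJ)/def2-SVP in the gas phase. With the geometries unchanged, a better level, ωB97M-V/def2-TZVP, gives this step a reaction energy of -74.8 kcal/mol.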